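`CC(C)[C:3]#[N+:2][O-:9].CO[C:5]#[CH:6]>>CO[c:5]1[c:3](C(C)C)[n:2][o:9][cH:6]1`

`Clc1ccccc1[C:3]#[N+:2][O-:9].CO[C:5]#[CH:6]>>CO[c:5]1[c:3](-c2ccccc2Cl)[n:2][o:9][cH:6]1`

Each of the two reactions drawn here, read from left to right, is a 1,3-dipolar cycloaddition of a nitrile oxide to an alkyne.

A single group differs between the two structures, the one on C3: the isopropyl member carries an isopropyl group there, bonded through its central carbon, and the 2-chlorophenyl member carries a benzene ring, bonded through one ring carbon, with chlorine on the adjacent ring carbon. In each member one reactant is a nitrile oxide, the chain of C3, N2 and O9, with C3 triply bonded to N2, a positive formal charge on N2 and a negative formal charge on O9. The other reactant, common to both members, is methoxyacetylene, a terminal alkyne in which C5 bears the methoxy group and C6 bears hydrogen. Two bonds form: C3-C5 joins the nitrile oxide carbon to the methoxy-bearing alkyne carbon, and O9-C6 joins the oxygen to the terminal alkyne carbon. No bond breaks outright: C3-N2 and C5-C6, each triple as drawn, are double bonds in the products. The changed group thus stands directly on C3, an atom that gains a bond. Each product is an isoxazole, a ring of five atoms running O9, N2, C3, C5, C6, with methoxy on C5 and hydrogen on C6.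

The energies in both media rest on the geometries optimised in the gas phase; either member's barrier starts from the separated molecules; the kind of energy and the level stay the same throughout: electronic energy, at B3LYP-D3(BJ)/def2-SVP; no lower barrier is named where the two lie within 1.0 kcal/mol. The isopropyl member's barrier stands at 9.8 kcal/mol and the 2-chlorophenyl member's at 11.8 kcal/mol in the gas phase; between the two lies a gap of 2.0 kcal/mol, the isopropyl member being the lower. The isopropyl member comes to a barrier of 11.5 kcal/mol in a conductor-like polarizable continuum model of toluene, the 2-chlorophenyl member to one of 13.1 kcal/mol, a gap of 1.6 kcal/mol with the isopropyl member as the lower. Between the gas phase and the conductor-like model of toluene the two barriers move by +1.7 kcal/mol (the isopropyl member) and +1.3 kcal/mol (the 2-chlorophenyl member): the gap (the 2-chlorophenyl member's barrier less the isopropyl member's) goes from +2.0 kcal/mol to +1.6 kcal/mol and so moves by 0.4 kcal/mol. Taking the counted pairs of the class together, 101 pairs of 82 reactions, by size, the median move is 1.1 kcal/mol for a barrier and 0.2 kcal/mol for a gap, and eight gaps of ten move by 0.4 kcal/mol or less; the order that is called in the gas phase, in 51 pairs, stands in the conductor-like model of toluene in 46, is turned round in none and is too close to call in 5; this pair is among those counted. When a further pair of the class is taken up, the gap in the conductor-like model of toluene is estimated as the gap in the gas phase, plus or minus 0.4 kcal/mol in eight cases of ten; the barriers themselves move at least twice as far: 1.1 kcal/mol in the median against 0.2 kcal/mol; these numbers leave aside how near the continuum model comes to the truth. This pair's own move of the gap, 0.4 kcal/mol, lies within the 0.4 kcal/mol of eight in ten; and the order stands: the lower barrier is the isopropyl member's in the gas phase and in the conductor-like model of toluene.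

How often such an estimate holds was counted on some computed cases of the class; for further cases it may hold less often.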